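`O=[C:6]=[C:8](Cl)Cl.CC[C:1]#[C:2]COC(C)=O`

Two new bonds have to be made in this step, C8-C2 and C6-C1, and the drawing marks none that breaks outright. Look at the reaction as drawn: `O=[C:6]=[C:8](Cl)Cl.CC[C:1]#[C:2]COC(C)=O>>CC[C:1]1=[C:2](COC(C)=O)[C:8](Cl)(Cl)[C:6]1=O`. Now follow the atoms. C6 is the carbonyl carbon of the ketene, and C8 carries the two chlorines. On the other partner, C1 carries the ethyl group and C2 carries the acetoxymethyl group. C8-C6 drops to a single bond. C1-C2, a triple bond on the left, stands as a double bond on the right. The product carries a four-membered ring. The step drawn here, read from left to right, is a [2+2] cycloaddition of a ketene with an alkyne to a cyclobutenone.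

So what do you want to know? How high is the saddle point between these two ends? And what does "high" mean when one saddle point can be quoted as several numbers? Fix the ground before you quote anything: the level is ωB97M-V/def2-TZVP//B3LYP-D3(BJ)/def2-SVP in the gas phase, the energies are given in electronic energy and a barrier is counted from the separated molecules, unless something else is named. For this saddle point the calculation gives a barrier that comes to 13.6 kcal/mol above the separated molecules, in electronic energy at ωB97M-V/def2-TZVP//B3LYP-D3(BJ)/def2-SVP in the gas phase.

What happens when you bring in zero-point energy? You arrive at a barrier that comes to 13.9 kcal/mol above the separated molecules, in electronic energy with zero-point energy at ωB97M-V/def2-TZVP//B3LYP-D3(BJ)/def2-SVP in the gas phase. Going from electronic energy to electronic energy with zero-point energy at B3LYP-D3(BJ)/def2-SVP in the gas phase moves the barrier, counted from the separated molecules, by 0.3 kcal/mol: the two values count as about the same. And enthalpy? Here the step has a barrier that comes to 13.3 kcal/mol above the separated molecules, in enthalpy at ωB97M-V/def2-TZVP//B3LYP-D3(BJ)/def2-SVP in the gas phase. Going from electronic energy to enthalpy at B3LYP-D3(BJ)/def2-SVP in the gas phase moves the barrier, counted from the separated molecules, by 0.3 kcal/mol: the two values count as about the same.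

Now turn to free energy. The same saddle point now stands at a barrier that comes to 28.8 kcal/mol above the separated molecules, in free energy (harmonic, 1 atm) at ωB97M-V/def2-TZVP//B3LYP-D3(BJ)/def2-SVP in the gas phase. Going from electronic energy to free energy (harmonic, 1 atm) at B3LYP-D3(BJ)/def2-SVP in the gas phase raises the barrier, counted from the separated molecules, by 15.2 kcal/mol. What about the low modes? Treat them after Grimme and you have a barrier that comes to 28.7 kcal/mol above the separated molecules, in free energy (low modes after Grimme, 1 atm) at ωB97M-V/def2-TZVP//B3LYP-D3(BJ)/def2-SVP in the gas phase. Going from electronic energy to free energy (low modes after Grimme, 1 atm) at B3LYP-D3(BJ)/def2-SVP in the gas phase raises the barrier, counted from the separated molecules, by 15.1 kcal/mol.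

That leaves the standard state. A standard state is the reference condition at which every species is taken to stand when a free energy is quoted, and for dissolved species that condition is a fixed concentration of each one. Move to the molar standard state and you meet a barrier that comes to 26.9 kcal/mol above the separated molecules, in free energy (harmonic, 1 M) at ωB97M-V/def2-TZVP//B3LYP-D3(BJ)/def2-SVP in the gas phase. Going from electronic energy to free energy (harmonic, 1 M) at B3LYP-D3(BJ)/def2-SVP in the gas phase raises the barrier, counted from the separated molecules, by 13.3 kcal/mol. With both choices in place, you arrive at a barrier that comes to 26.8 kcal/mol above the separated molecules, in free energy (low modes after Grimme, 1 M) at ωB97M-V/def2-TZVP//B3LYP-D3(BJ)/def2-SVP in the gas phase. Going from electronic energy to free energy (low modes after Grimme, 1 M) at B3LYP-D3(BJ)/def2-SVP in the gas phase raises the barrier, counted from the separated molecules, by 13.2 kcal/mol.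

Where does the step lead? The step has a reaction energy that comes to -50.9 kcal/mol between the minima at the two ends of the path, in electronic energy at ωB97M-V/def2-TZVP//B3LYP-D3(BJ)/def2-SVP in the gas phase. The path has a reaction energy that comes to -51.4 kcal/mol between the minima at the two ends of the path, in electronic energy at B3LYP-D3(BJ)/def2-SVP in the gas phase.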